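A benzene ring bearing a trifluoromethyl group sits directly on one alkene carbon of `FC(F)(F)c1cccc([CH:4]=[CH2:8])c1`, while the carbon of the carbonyl oxide `[CH2:6]=[O+:7][O-:5]` carries two hydrogens and nothing else. Drawn out in full, the step is `[CH2:6]=[O+:7][O-:5].FC(F)(F)c1cccc([CH:4]=[CH2:8])c1>>FC(F)(F)c1cccc([C@H:4]2[CH2:6][O:7][O:5][CH2:8]2)c1`. The step drawn here, read from left to right, is a 1,3-dipolar cycloaddition of a carbonyl oxide to an alkene.

The carbonyl oxide is a chain of three heavy atoms: C6, a methylene carbon, is doubly bonded to O7, which carries a formal positive charge, and O7 is singly bonded to the end atom O5, which carries a formal negative charge. In the alkene, C4 is doubly bonded to C8; C4 bears one hydrogen and the benzene ring, and C8 is a methylene end. On that benzene ring the trifluoromethyl group stands meta to the carbon that bears C4.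

The right-hand side holds a single molecule, `FC(F)(F)c1cccc([C@H:4]2[CH2:6][O:7][O:5][CH2:8]2)c1`, whose new ring has five members: three carbons and two adjacent oxygens. C6-C4 forms, linking the carbon of the carbonyl oxide to the alkene carbon that bears the benzene ring. O5-C8 forms, linking the end oxygen to the methylene end of the alkene. C6-O7 drops to a single bond, and C4-C8 drops to a single bond; neither pair of atoms parts. The formal charges on O7 and O5 are gone from the product.

Both levels are run on one set of geometries, from B3LYP-D3(BJ)/def2-SVP; each reaction energy is taken between the separate, relaxed molecules of the two sides; the energies are electronic, in the gas phase. From B3LYP-D3(BJ)/def2-SVP to ωB97M-V/def2-TZVP this step's reaction energy goes from -64.6 kcal/mol to -69.0 kcal/mol; that is a shift of -4.4 kcal/mol. In this class, with 241 steps counted, shifts run from -5.1 kcal/mol to -3.0 kcal/mol in eight cases of ten, with a median of -4.2 kcal/mol; this step is among those counted and lies inside that span. As to a further step of the class, its reaction energy at B3LYP-D3(BJ)/def2-SVP less 4.2 kcal/mol stands for the one at ωB97M-V/def2-TZVP, allowing 1.2 kcal/mol, as far as that span reaches from the median; the margin tells how well the one level can stand in for the other in this class, not how accurate either is. This step by the rule: -64.6 kcal/mol less 4.2 kcal/mol comes to -68.8 kcal/mol, against -69.0 kcal/mol at ωB97M-V/def2-TZVP; the difference, 0.2 kcal/mol, is inside the margin.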